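`CC[C:2](C)=[N+:6]=[N-:1].C[CH:9]=[CH2:3]`

Two bonds have to be made in this case, C2-C9 and N1-C3, and none is broken outright. The reaction is `CC[C:2](C)=[N+:6]=[N-:1].C[CH:9]=[CH2:3]>>CC[C@:2]1(C)[N:6]=[N:1][CH2:3][C@@H:9]1C`. The three-atom partner is `CC[C:2](C)=[N+:6]=[N-:1]`, in which C2 carries an ethyl and a methyl group and is joined through the central N6 to the terminal N1. The two-atom partner is `C[CH:9]=[CH2:3]`, whose C9 bears a methyl group while C3 is an unsubstituted methylene end. In the product `CC[C@:2]1(C)[N:6]=[N:1][CH2:3][C@@H:9]1C` these five atoms make up a five-membered ring.

The drawn structures also show what happens to the bonds already present. C2-N6 drops to a single bond, and C9-C3 drops to a single bond. The link between the two nitrogen atoms is drawn double on both sides of the arrow and is left aside in what comes next. At the transition state the reacting atoms form a ring of five atoms.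

The drawing leaves several matters open. One new bond joins two carbon atoms that both carry alkyl groups. The other joins a terminal nitrogen to a methylene carbon. Do the two bonds change together along the path, or one after the other? Where on the path does the transition state lie? How high is the barrier, and does it keep its value when the energy is evaluated a second way on the same geometries?

Two conventions are needed for a walk along the computed path from the reactant end to the product end. On energies, unless something else is named, an energy here is an electronic energy at B3LYP-D3(BJ)/def2-SVP in the gas phase, and a barrier is counted from the complex of the two partners. On bonding, the bond orders are of Wiberg's kind, in the IAO basis.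

Near the reactant end, the quantities to look at are the two distances across the gap between the partners, each with its bond order, and the energy. In the calculation, 2% into the stretch of the path in which the bonds change, the electronic energy at B3LYP-D3(BJ)/def2-SVP in the gas phase stands at 6.7 kcal/mol above the complex of the two partners; C2-C9 is 2.74 Å long (bond order 0.05), N1-C3 is 2.65 Å long (0.05).

The next thing to look at is the same pair of contacts again, with their lengths, their bond orders and the energy that goes with them. The reader can set the two lengths and the two bond orders side by side and compare them with the values above. The optimised path has this to show: 49% into that stretch the energy stands at 15.4 kcal/mol; C2-C9 is 2.22 Å long (bond order 0.43), N1-C3 is 2.17 Å long (0.41).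

The position of the saddle point is the next question, and the computed path places it precisely: the transition state lies at 42% of the stretch of the path in which the bonds change. The top of the profile corresponds to a 16.0 kcal/mol barrier in electronic energy above the complex of the two partners at B3LYP-D3(BJ)/def2-SVP in the gas phase. A single-point evaluation on the same structures yields an 18.0 kcal/mol barrier in electronic energy above the complex of the two partners at ωB97M-V/def2-TZVP//B3LYP-D3(BJ)/def2-SVP in the gas phase.

There remains the question of sequence, which concerns the path as a whole and which two sampled points leave to a separate analysis. According to that analysis, along the path C2-C9 and N1-C3 change together.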